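Take the drawing first: `CCC[S@:2](=O)[O:9][CH2:7][C:5](C)=[CH2:6]>>CCC[S:2](=O)([CH2:6][C:5](C)=[CH2:7])=[O:9]`. On the left, S2 carries a propyl chain and a doubly bonded oxygen, and its third neighbour is O9. O9 is bonded to the methylene carbon C7, C7 is attached to C5, and C5 bears a methyl group and ends in the terminal methylene C6. On the right, S2 is bonded to C6 and carries two doubly bonded oxygens, one of them O9, while the carbon chain now ends at C7. So C6-S2 is the new bond and C7-O9 breaks. In the same step, O9-S2 rises to a double bond, C5-C7 rises to a double bond and C6-C5 drops to a single bond.

As drawn, from left to right, this step is a [2,3] rearrangement of an allyl sulfinate to an allyl sulfone.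

At the saddle point the reacting atoms form a ring of five atoms. That saddle point and the minima on both sides were optimised at B3LYP-D3(BJ)/def2-SVP, and every other level is a single point on those structures. A barrier in a paper is always a barrier at some level, so I want to see what each level says here. How high is the saddle point above the sulfinate? How do the two ends of the step stand against each other?

Unless something else is named, barriers are counted from the reactant at its lowest located minimum and given in electronic energy, in the gas phase, at B3LYP-D3(BJ)/def2-SVP. For the geometry's own level the calculation gives a barrier of 35.5 kcal/mol above the reactant at its lowest located minimum, in electronic energy at B3LYP-D3(BJ)/def2-SVP in the gas phase. The first single point brings a barrier of 41.8 kcal/mol above the reactant at its lowest located minimum, in electronic energy at M06-2X/6-311+G(d,p)//B3LYP-D3(BJ)/def2-SVP in the gas phase. Next comes a barrier of 31.2 kcal/mol above the reactant at its lowest located minimum, in electronic energy at PBE0-D3(BJ)/def2-TZVP//B3LYP-D3(BJ)/def2-SVP in the gas phase. The third single point puts down a barrier of 35.6 kcal/mol above the reactant at its lowest located minimum, in electronic energy at ωB97X-D/def2-TZVP//B3LYP-D3(BJ)/def2-SVP in the gas phase.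

Now the two ends of the step, in the same order of levels. The optimisation level has a reaction energy that comes to 0.8 kcal/mol between the reactant and the product, each at its lowest located minimum, in electronic energy at B3LYP-D3(BJ)/def2-SVP in the gas phase. The first single point yields a reaction energy that comes to -0.1 kcal/mol between the reactant and the product, each at its lowest located minimum, in electronic energy at M06-2X/6-311+G(d,p)//B3LYP-D3(BJ)/def2-SVP in the gas phase. The second has a reaction energy that comes to -15.0 kcal/mol between the reactant and the product, each at its lowest located minimum, in electronic energy at PBE0-D3(BJ)/def2-TZVP//B3LYP-D3(BJ)/def2-SVP in the gas phase. The third yields a reaction energy that comes to -14.2 kcal/mol between the reactant and the product, each at its lowest located minimum, in electronic energy at ωB97X-D/def2-TZVP//B3LYP-D3(BJ)/def2-SVP in the gas phase.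

What remains is each single-point barrier set against the barrier at the geometry's own level. Start with the first single point: in electronic energy in the gas phase, the change from B3LYP-D3(BJ)/def2-SVP to M06-2X/6-311+G(d,p)//B3LYP-D3(BJ)/def2-SVP raises the barrier, counted from the reactant at its lowest located minimum, by 6.3 kcal/mol. For the second, in electronic energy in the gas phase, the change from B3LYP-D3(BJ)/def2-SVP to PBE0-D3(BJ)/def2-TZVP//B3LYP-D3(BJ)/def2-SVP lowers the barrier, counted from the reactant at its lowest located minimum, by 4.3 kcal/mol. And for the third, in electronic energy in the gas phase, the change from B3LYP-D3(BJ)/def2-SVP to ωB97X-D/def2-TZVP//B3LYP-D3(BJ)/def2-SVP moves the barrier, counted from the reactant at its lowest located minimum, by 0.1 kcal/mol: the two values count as about the same.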